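`C[CH:2](O)[CH:9](O)[CH:7](C)[O:8]O`

C7-C2 forms, C9-O8 forms, C9-C2 breaks and C7-O8 breaks, all in the same step: `C[CH:2](O)[CH:9](O)[CH:7](C)[O:8]O>>C[CH:2](O)[CH:7](C)[CH:9](O)[O:8]O`. Check that against the drawing, atom by atom. In the reactant, C2 carries a methyl group and a hydroxyl group and is bonded to C9. C9 carries a hydroxyl group of its own and is bonded to C7 as well. C7 carries the second methyl group and O8, the inner oxygen of the hydroperoxy group. In the product the carbon chain runs C2, C7, C9: C2 now stands on C7, and O8 now stands on C9. The hydroxyl groups on C2 and C9 stay where they are drawn, and so does the methyl group on C7. At the transition state the reacting atoms C2, C9, O8 and C7 form a ring of four atoms.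

Two conventions come next: the level is B3LYP-D3(BJ)/def2-SVP in the gas phase and the energies are given in electronic energy, unless something else is named; a barrier is counted from the minimum at the reactant end of the path. The bond orders are of Wiberg's kind, in the IAO basis.

One bond at a time, then. How long are C9-C2 and C7-O8 near the reactant end of the path, and how far does O8 stand from C9? At 3% of the stretch of the path in which the bonds change the electronic energy at B3LYP-D3(BJ)/def2-SVP in the gas phase is 33.9 kcal/mol above the minimum at the reactant end of the path, with C7-C2 at 2.60 Å (bond order 0.02), C9-O8 at 2.55 Å (0.01), C9-C2 at 1.75 Å (0.86), C7-O8 at 1.70 Å (0.80).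

Where does the transition state lie? The transition state comes at 41% of the stretch of the path in which the bonds change. How far have the bond changes come there? Judged by how far the bond changes have come at the transition state, 47% on average (under 40% early, over 60% late), the transition state is central; the per cent of the stretch says where it lies on the way, which is another measure. How high does it stand? The climb comes out as a barrier of 81.5 kcal/mol in electronic energy above the minimum at the reactant end of the path at B3LYP-D3(BJ)/def2-SVP in the gas phase. A second calculation returns a barrier of 87.2 kcal/mol in electronic energy above the minimum at the reactant end of the path at ωB97M-V/def2-TZVP//B3LYP-D3(BJ)/def2-SVP in the gas phase.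

Do the four bonds change together or one after the other? Along the path C7-C2 lags behind C7-O8, and along the path C9-O8 lags behind C7-C2. What about C9-C2 and C9-O8, the two bonds at C9? Along the path C9-O8 lags behind C9-C2. And which of the two new bonds, C7-C2 or C9-O8, has come further at the transition state? At the transition state, C7-C2 is further along than C9-O8. Can that be pinned down for C9-O8 alone? C9-O8 reaches half of its change at 74% of the stretch of the path in which the bonds change.

What do C7-C2 and C9-O8 amount to at the far side of the stretch, and what is left of C9-C2 and C7-O8? At 99% of the stretch of the path in which the bonds change the electronic energy at B3LYP-D3(BJ)/def2-SVP in the gas phase is 13.1 kcal/mol above the minimum at the reactant end of the path, with C7-C2 at 1.58 Å (bond order 0.95), C9-O8 at 1.71 Å (0.75), C9-C2 at 2.49 Å (0.01), C7-O8 at 2.55 Å (0.01). The point at 99% of that stretch is not the path's end: its energy stands 17.2 kcal/mol above the minimum at the product end of the path. The calculation gives a reaction energy of -4.1 kcal/mol in electronic energy between the minima at the two ends of the path at B3LYP-D3(BJ)/def2-SVP in the gas phase.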